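In `C[N:4]1[C:7](=[O:6])[C:1](=[O:5])[C:10](C=O)=[C:9]1C(F)(F)F`, the five-membered ring runs N4, C7, C1, C10, C9; N4 bears a methyl group, C7 carries O6 as a carbonyl oxygen, C1 carries O5 in the same way, C10 bears a formyl group, and C9 bears a trifluoromethyl group. The reaction as drawn is `C[N:4]1[C:7](=[O:6])[C:1](=[O:5])[C:10](C=O)=[C:9]1C(F)(F)F>>C/[N:4]=[C:9](\C(F)(F)F)[C:10](C=O)=[C:1]=[O:5].[C-:7]#[O+:6]`. The step drawn here, read from left to right, is a loss of carbon monoxide from a pyrrole-2,3-dione to an imidoylketene. Two bonds break, N4-C7 and C7-C1, the two ring bonds at C7. C7 leaves with O6 as carbon monoxide, `[C-:7]#[O+:6]`, in which C7-O6 is drawn as a triple bond, with a formal negative charge on C7 and a formal positive charge on O6. N4, C9, C10 and C1 form the open chain of `C/[N:4]=[C:9](/[C:10](=[C:1]=[O:5])C=O)C(F)(F)F`. N4-C9 rises to a double bond, and N4 becomes an imine nitrogen. C10-C9 drops to a single bond. C1-C10 rises to a double bond, which gives the ketene carbon C1 two double bonds, one to C10 and one to O5. The level is B3LYP-D3(BJ)/def2-SVP throughout, and the kind of energy is electronic; as its zero a barrier has the reactant at its lowest located minimum; a solvent model enters by single points alone, on the geometries optimised in the gas phase. The barrier of this step is 42.6 kcal/mol in the gas phase, 46.5 kcal/mol in a conductor-like polarizable continuum model of acetonitrile, a shift of +3.9 kcal/mol with the change of medium. Taking the 245 counted steps of the class together, this change of medium moves the barrier by +5.1 kcal/mol in the median; +4.0 kcal/mol to +6.0 kcal/mol covers eight of ten steps; this step, itself counted, lies below that span. Should a further step of the class come up, its barrier in the gas phase plus 5.1 kcal/mol stands for the one in the conductor-like model of acetonitrile, the margin being 1.1 kcal/mol (so far does the span reach from its median); no error of a continuum model is in that margin, only the spread of the shift. This step's barrier by the rule is 42.6 kcal/mol plus 5.1 kcal/mol, which is 47.7 kcal/mol; in the conductor-like model of acetonitrile the calculation finds 46.5 kcal/mol; the gap, 1.2 kcal/mol, lies outside the margin; had nothing been added, 3.9 kcal/mol would lie between the two.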